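`CC[N@@H+:7]([O-:8])[C:4](N)=O`

Three atoms make up the ring in which everything happens: N7, O8 and C4. In the reactant `CC[N@@H+:7]([O-:8])[C:4](N)=O` N7 carries a formal positive charge, a hydrogen, the ethyl group, the negatively charged O8 and the carbonyl carbon C4. C4 in turn holds an amino group and its own carbonyl oxygen. In the product `CC[NH:7][O:8][C:4](N)=O` the carbamoyl group hangs on O8, and N7 is a neutral amine nitrogen still joined to O8. So C4 has to migrate from nitrogen to the neighbouring oxygen: C4-O8 forms and N7-C4 breaks, while the nitrogen-oxygen bond stays.

Questions for myself. How close has O8 come to C4 at the saddle point, and how much has N7 let go?

For the geometry, the calculation gives 1.70 Å for C4-O8 and 1.54 Å for N7-C4 at the transition state. For reference, the starting structure has N7-C4 at 1.56 Å at the reactant end of the path, and the finished bond appears as C4-O8 at 1.37 Å at the product end of the path.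

Lengths alone do not tell me how much bonding is there. A note on conventions: the charges are IAO charges and the bond orders are of Wiberg's kind, in the IAO basis. The calculation gives a bond order of 0.47 for C4-O8 at the transition state and a bond order of 0.68 for N7-C4. In terms of progress, C4-O8 stands at 42% of its change in bond order, whereas N7-C4 stands at 12% of its change in bond order. Comparing the two, at the transition state, C4-O8 is further along than N7-C4. Where does the saddle point lie between the two ends? The calculation says that this is an early transition state, and the path runs in one stage.

Does the oxygen hand over charge as it reaches for carbon? The calculation puts O8 with a charge of -0.66 e at the reactant end of the path and O8 with a charge of -0.50 e at the transition state.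

Now the energies; energies are given in electronic energy at B3LYP-D3(BJ)/def2-SVP in the gas phase, unless something else is named, and a barrier is counted from the minimum at the reactant end of the path. How high is the climb? The calculation gives a barrier in electronic energy above the minimum at the reactant end of the path at B3LYP-D3(BJ)/def2-SVP in the gas phase that comes to 20.5 kcal/mol. Where does the step end? The calculation gives a reaction energy in electronic energy between the minima at the two ends of the path at B3LYP-D3(BJ)/def2-SVP in the gas phase that comes to -21.9 kcal/mol.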